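Note to self, two bonds to track: in `O=C(C(F)(F)F)[C:9](=[CH2:6])[CH2:1][S:3][C:7]#[N:4]>>O=C(C(F)(F)F)[C:9]([CH2:6][N:4]=[C:7]=[S:3])=[CH2:1]`, N4-C6 forms and S3-C1 breaks. Read the left side with care. C1 is a methylene carrying the sulfur S3, and S3 carries the cyano carbon C7, with N4 on the end of that cyano group. C9 holds C1, the carbonyl of the trifluoromethyl ketone and a double bond to the terminal methylene C6. On the right side N4 sits on C6, and N4, C7 and S3 form a chain of two double bonds. The drawing asks for more changes around these two bonds: C1-C9 rises to a double bond, C9-C6 drops to a single bond, C7-S3 rises to a double bond, and N4-C7 goes from triple to double.

The step drawn here, read from left to right, is a [3,3]-sigmatropic rearrangement of an allylic cyanate or thiocyanate to an isocyanate or isothiocyanate.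

At the saddle point the reacting atoms form a ring of six atoms: S3, C1, C9, C6, N4 and C7. That saddle point and the minima on both sides were optimised at B3LYP-D3(BJ)/def2-SVP in gas phase. Every other level in these notes is a single point on those same structures. Open questions for later me: how high is the barrier at the geometry's own level, what do the single points give, and how wide is the gap from each of them to that first figure? And where does the product land against the reactant at each level?

The level is B3LYP-D3(BJ)/def2-SVP in the gas phase and the energies are given in electronic energy, unless something else is named; a barrier is counted from the reactant at its lowest located minimum.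

Start with the geometry's own level, where the calculation finds a 19.3 kcal/mol barrier above the reactant at its lowest located minimum, in electronic energy at B3LYP-D3(BJ)/def2-SVP in the gas phase. With the dispersion term switched off, the same basis set carries a 20.7 kcal/mol barrier above the reactant at its lowest located minimum, in electronic energy at B3LYP/def2-SVP//B3LYP-D3(BJ)/def2-SVP in the gas phase. Now a different functional and a different basis set: the first such single point shows a 26.2 kcal/mol barrier above the reactant at its lowest located minimum, in electronic energy at ωB97X-D/6-311+G(d,p)//B3LYP-D3(BJ)/def2-SVP in the gas phase. The same functional on the second basis set shows a 27.2 kcal/mol barrier above the reactant at its lowest located minimum, in electronic energy at ωB97X-D/def2-TZVP//B3LYP-D3(BJ)/def2-SVP in the gas phase.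

Now the product end of the path, in the same order of levels. The geometry's own level has a reaction energy between the reactant and the product, each at its lowest located minimum, in electronic energy at B3LYP-D3(BJ)/def2-SVP in the gas phase that comes to -11.9 kcal/mol. With the dispersion term switched off there is a reaction energy between the reactant and the product, each at its lowest located minimum, in electronic energy at B3LYP/def2-SVP//B3LYP-D3(BJ)/def2-SVP in the gas phase that comes to -14.3 kcal/mol. The first single point with the other functional has a reaction energy between the reactant and the product, each at its lowest located minimum, in electronic energy at ωB97X-D/6-311+G(d,p)//B3LYP-D3(BJ)/def2-SVP in the gas phase that comes to -7.8 kcal/mol. The second one has a reaction energy between the reactant and the product, each at its lowest located minimum, in electronic energy at ωB97X-D/def2-TZVP//B3LYP-D3(BJ)/def2-SVP in the gas phase that comes to -6.8 kcal/mol.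

Back to the barrier, for the gaps against the geometry's own level. The dispersion term comes up for its own note: at B3LYP-D3(BJ)/def2-SVP, in electronic energy, the D3(BJ) dispersion term lowers the barrier, counted from the reactant at its lowest located minimum, by 1.4 kcal/mol. For the next level, in electronic energy in the gas phase, the change from B3LYP-D3(BJ)/def2-SVP to ωB97X-D/6-311+G(d,p)//B3LYP-D3(BJ)/def2-SVP raises the barrier, counted from the reactant at its lowest located minimum, by 6.9 kcal/mol. And for the remaining one, in electronic energy in the gas phase, the change from B3LYP-D3(BJ)/def2-SVP to ωB97X-D/def2-TZVP//B3LYP-D3(BJ)/def2-SVP raises the barrier, counted from the reactant at its lowest located minimum, by 7.9 kcal/mol.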